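The question: in the step `N#Cc1ccc(-c2cccc[c:3]2[N+:5]#[C-:9])cc1>>N#Cc1ccc(-c2cccc[c:3]2[C:9]#[N:5])cc1`, which bonds change between the labelled atoms, and what barrier does the calculation give for it?

On C3 sits an isocyano group: N5 is bonded to C3, and C9 stands at the open end of that group, joined to N5 alone by a triple bond. As drawn, from left to right, this step is a rearrangement of an isocyanide to a nitrile.

The reactant consists of two benzene rings of six carbons each, linked by one carbon-carbon single bond. One ring holds the isocyano group. The other ring holds a cyano group para to the link between the rings. C3 belongs to the ring with the isocyano group and bears no hydrogen: its ring neighbours are a carbon with a hydrogen on it and the carbon that carries the cyanophenyl ring. That ring therefore stands ortho to the isocyano group. As drawn, N5 bears a formal positive charge and C9 a formal negative charge, and C9 has no hydrogen or other substituent.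

Two bonds change in this step. C3-N5 breaks, and C3-C9 forms. The triple bond between N5 and C9 is drawn on both sides of the arrow, and the cyano group on the far ring and the link between the rings are drawn alike on both sides. What is new in the product is the C3-C9 bond: C3 now bears C9, N5 stands at the open end as the terminal atom of a cyano group, and the formal charges are gone, which leaves one cyano group on each ring.

Both barriers are electronic energies in the gas phase, counted from the reactant at its lowest located minimum, on geometries from B3LYP-D3(BJ)/def2-SVP. Between B3LYP/def2-SVP and B3LYP-D3(BJ)/def2-SVP this step's barrier moves by +0.4 kcal/mol: from 41.7 kcal/mol to 42.1 kcal/mol. In its class, 192 steps computed alike, the same change comes to +0.2 kcal/mol in the median and to between -0.1 kcal/mol and +0.4 kcal/mol in eight of ten: this step lies at the upper edge of that span. Between B3LYP/def2-SVP and B3LYP-D3(BJ)/def2-SVP the class's median move is small, +0.2 kcal/mol: on a next step of this class computed alike it is the allowance that counts: 0.3 kcal/mol around the barrier at B3LYP/def2-SVP with the median added, as in eight of ten or more of these steps. For this step too the sum came within the allowance: 41.9 kcal/mol, 0.2 kcal/mol from its barrier at B3LYP-D3(BJ)/def2-SVP.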